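`[CH2:3]=[S+:7][O-:6].CCOC(=O)[C:5]#[CH:9]`

A ring of five atoms, C3, S7, O6, C9 and C5, is where the bonds change at the saddle point of `[CH2:3]=[S+:7][O-:6].CCOC(=O)[C:5]#[CH:9]>>CCOC(=O)[C:5]1=[CH:9][O:6][S:7][CH2:3]1`. As drawn, from left to right, this step is a 1,3-dipolar cycloaddition of a sulfine (a thiocarbonyl oxide) to an alkyne. In the left-hand molecule, C3 is a methylene end doubly bonded to S7, which carries a formal positive charge, and S7 in turn bears O6, which carries a formal negative charge. In the alkyne, C5 bears the ester group and C9 bears a hydrogen. Two new bonds must form, C3-C5 and O6-C9, so a ring closes with S7 between C3 and O6. In the product, O6 is bonded to both S7 and C9, and C3 to both S7 and C5. C3-S7 drops to a single bond, and C5-C9, drawn triple in the alkyne, stands as a double bond in the product. The ester group stays outside the new ring, attached at C5.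

The saddle point and the minima on both sides were optimised at B3LYP-D3(BJ)/def2-SVP; ωB97X-D/def2-SVP and ωB97X-D/6-311+G(d,p) are single points on those geometries. What does going from the geometry's own level to each of these two do to the barrier, and how high does the barrier then stand? What follows is electronic energy at B3LYP-D3(BJ)/def2-SVP in the gas phase wherever nothing else is named, with each barrier counted from the separated molecules. The first single point keeps the basis set of the optimisation and changes the functional. In electronic energy in the gas phase, the change from B3LYP-D3(BJ)/def2-SVP to ωB97X-D/def2-SVP//B3LYP-D3(BJ)/def2-SVP raises the barrier, counted from the separated molecules, by 4.7 kcal/mol. The second single point changes the basis set as well. In electronic energy in the gas phase, the change from B3LYP-D3(BJ)/def2-SVP to ωB97X-D/6-311+G(d,p)//B3LYP-D3(BJ)/def2-SVP raises the barrier, counted from the separated molecules, by 7.0 kcal/mol.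

Now the barriers themselves, level by level, beginning with the geometry's own. The step has a barrier in electronic energy above the separated molecules at B3LYP-D3(BJ)/def2-SVP in the gas phase that comes to 8.5 kcal/mol. The first single point gives a barrier in electronic energy above the separated molecules at ωB97X-D/def2-SVP//B3LYP-D3(BJ)/def2-SVP in the gas phase that comes to 13.2 kcal/mol. The second single point gives a barrier in electronic energy above the separated molecules at ωB97X-D/6-311+G(d,p)//B3LYP-D3(BJ)/def2-SVP in the gas phase that comes to 15.5 kcal/mol.

What remains is the energy of the whole step, from the separated molecules to the closed ring, taken in the same order of levels. The step comes with a reaction energy of -75.5 kcal/mol in electronic energy between the separate, relaxed molecules of the two sides at B3LYP-D3(BJ)/def2-SVP in the gas phase. The first single point gives a reaction energy of -79.4 kcal/mol in electronic energy between the separate, relaxed molecules of the two sides at ωB97X-D/def2-SVP//B3LYP-D3(BJ)/def2-SVP in the gas phase. The second single point gives a reaction energy of -70.3 kcal/mol in electronic energy between the separate, relaxed molecules of the two sides at ωB97X-D/6-311+G(d,p)//B3LYP-D3(BJ)/def2-SVP in the gas phase. Outside that comparison, ωB97M-V/def2-TZVP, which benchmarks usually find more accurate, gives this step a barrier of 18.3 kcal/mol and a reaction energy of -61.3 kcal/mol on the same geometries.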